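On seeing the two structures, the forecaster thought of a ring contraction. In the reactant `[H]/N=[C:6]1/C[C:7](N)=[C:1](C)/[C:3]1=[N:8]\[H]` a five-membered ring carries two exocyclic imine groups, one on C6 and one on C3, with an amino group on C7 and a methyl group on C1. In the product `[H]/N=[C:6]1/C[C:7]1(N)[C:1](C)=[C:3]=[NH:8]` a three-membered ring remains, holding C6 and C7, and the chain of C1, C3 and N8 stands outside it. Two bonds are redrawn: C6-C7 forms and C3-C6 breaks. As drawn, C7-C1 drops to a single bond and C3-C1 rises to a double bond. The reacting atoms C6, C7, C1 and C3 make up a ring of four atoms at the transition state.

The forecaster pictured the step as a migration of C6 from one terminus of a three-carbon array to the other. It reasoned that the migrating carbon would have to keep partial bonding to both termini at once, so that such a shift should be costly. The forecaster argued that the amino group on C7 could push electron density toward C3 and N8 and that the imine on C6 could take up some charge. This help was expected to ease the climb without making it cheap. The forecaster judged that the product would lie high in energy, since it would give up the conjugation of the reactant and would carry both a small ring and a cumulated unit. The saddle point should therefore look like the product side, with the old bond expected to be well stretched and the new bond expected to be somewhat shorter but still unfinished.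

The geometry comes up before the energy. The calculation gives C3-C6 measuring 1.51 Å at the reactant end of the path and C6-C7 measuring 1.48 Å at the product end of the path, the two finished bonds against which the saddle point can be read. There it finds lengths of 1.86 Å for C6-C7 and 2.22 Å for C3-C6 at the transition state. For the electronic side, charges are IAO charges and bond orders are Wiberg bond orders in the IAO basis, at B3LYP-D3(BJ)/def2-SVP. By that count, C3-C6 has made 75% of its change in bond order at the transition state, while C6-C7 has made 51% of its change in bond order. The calculation also finds that the path has a single stage, with a synchronicity of 0.81 at the transition state.

For the energies, the level is ωB97M-V/def2-TZVP//B3LYP-D3(BJ)/def2-SVP in the gas phase and the energies are given in electronic energy, unless something else is named; a barrier is counted from the minimum at the reactant end of the path. The calculation places the product at a reaction energy of 63.2 kcal/mol in electronic energy between the minima at the two ends of the path at ωB97M-V/def2-TZVP//B3LYP-D3(BJ)/def2-SVP in the gas phase. The climb to the saddle point comes out as a barrier of 95.2 kcal/mol in electronic energy above the minimum at the reactant end of the path at ωB97M-V/def2-TZVP//B3LYP-D3(BJ)/def2-SVP in the gas phase.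

The verdicts can now be taken item by item. On the forming bond, the blind forecast of 1.98 Å for C6-C7 at the transition state came out 0.12 Å too long, which counts as a hit. On the breaking bond, the forecast of 2.15 Å for C3-C6 came out 0.07 Å too short, which counts as a hit. On the place of the saddle point along the path, the blind forecast that the transition state would be late holds: the saddle point is late. On the energy, the blind forecast of 52.0 kcal/mol for the barrier in electronic energy above the minimum at the reactant end of the path at ωB97M-V/def2-TZVP//B3LYP-D3(BJ)/def2-SVP in the gas phase came out 43.2 kcal/mol too low.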